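`FC(F)(F)[C:8](=[CH2:5])[CH-:4][N+:6]#[C:3]c1ccco1`

One bond to make, C3-C5, and none to break: that is what we read from `FC(F)(F)[C:8](=[CH2:5])[CH-:4][N+:6]#[C:3]c1ccco1>>FC(F)(F)[C:8]1=[CH:4][N:6]=[C:3](c2ccco2)[CH2:5]1`. Let us walk along the chain on the board. C3 carries the furan ring and is triply bonded to N6, which has the formal positive charge. N6 is joined to C4, which has the formal negative charge, and C4 is joined to C8. C8 holds the trifluoromethyl group and a double bond to C5, the methylene end. Once C3 reaches C5, the chain of C3, N6, C4, C8 and C5 is a ring of five atoms. The drawing then has to be rewritten around that ring. C4-C8 rises to a double bond, C8-C5 drops to a single bond, and C3-N6 goes from triple to double.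

The step drawn here, read from left to right, is a 1,5-electrocyclisation of a C-vinyl nitrile ylide.

The saddle point and the minima on both sides are optimised at B3LYP-D3(BJ)/def2-SVP. Two questions go on the board. How high is the barrier to making C3-C5, and how far does that number differ from level to level?

One line comes before any number: the setting, unless another is named: electronic energy, B3LYP-D3(BJ)/def2-SVP, the gas phase, with a barrier measured from the reactant at its lowest located minimum. For making C3-C5 the calculation has a barrier of 12.1 kcal/mol in electronic energy above the reactant at its lowest located minimum at B3LYP-D3(BJ)/def2-SVP in the gas phase. For the whole step we note a -43.1 kcal/mol reaction energy in electronic energy between the reactant and the product, each at its lowest located minimum at B3LYP-D3(BJ)/def2-SVP in the gas phase.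

Every other level is a single point on those optimised structures. Three of them share a functional, and we take them one basis set after another.

What does M06-2X/6-31G(d) give us? We write down a barrier of 11.9 kcal/mol in electronic energy above the reactant at its lowest located minimum at M06-2X/6-31G(d)//B3LYP-D3(BJ)/def2-SVP in the gas phase. Beside it goes a -50.4 kcal/mol reaction energy in electronic energy between the reactant and the product, each at its lowest located minimum at M06-2X/6-31G(d)//B3LYP-D3(BJ)/def2-SVP in the gas phase. With B3LYP-D3(BJ)/def2-SVP as the reference, M06-2X/6-31G(d)//B3LYP-D3(BJ)/def2-SVP moves the barrier, counted from the reactant at its lowest located minimum, by no more than 0.2 kcal/mol, in electronic energy in the gas phase: the two values count as about the same.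

What about M06-2X/6-311+G(d,p)? Here the saddle point stands at a barrier of 11.4 kcal/mol in electronic energy above the reactant at its lowest located minimum at M06-2X/6-311+G(d,p)//B3LYP-D3(BJ)/def2-SVP in the gas phase. The two ends of the step are separated by a -49.2 kcal/mol reaction energy in electronic energy between the reactant and the product, each at its lowest located minimum at M06-2X/6-311+G(d,p)//B3LYP-D3(BJ)/def2-SVP in the gas phase. With B3LYP-D3(BJ)/def2-SVP as the reference, M06-2X/6-311+G(d,p)//B3LYP-D3(BJ)/def2-SVP moves the barrier, counted from the reactant at its lowest located minimum, by no more than 0.7 kcal/mol, in electronic energy in the gas phase: the two values count as about the same.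

And M06-2X/def2-TZVP? Our next entry is a barrier of 12.0 kcal/mol in electronic energy above the reactant at its lowest located minimum at M06-2X/def2-TZVP//B3LYP-D3(BJ)/def2-SVP in the gas phase. Under it we add a -48.1 kcal/mol reaction energy in electronic energy between the reactant and the product, each at its lowest located minimum at M06-2X/def2-TZVP//B3LYP-D3(BJ)/def2-SVP in the gas phase. With B3LYP-D3(BJ)/def2-SVP as the reference, M06-2X/def2-TZVP//B3LYP-D3(BJ)/def2-SVP moves the barrier, counted from the reactant at its lowest located minimum, by no more than 0.1 kcal/mol, in electronic energy in the gas phase: the two values count as about the same.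

One more functional remains. The board gets a barrier of 9.5 kcal/mol in electronic energy above the reactant at its lowest located minimum at PBE0-D3(BJ)/def2-TZVP//B3LYP-D3(BJ)/def2-SVP in the gas phase. For the whole step we enter a -49.9 kcal/mol reaction energy in electronic energy between the reactant and the product, each at its lowest located minimum at PBE0-D3(BJ)/def2-TZVP//B3LYP-D3(BJ)/def2-SVP in the gas phase. With B3LYP-D3(BJ)/def2-SVP as the reference, PBE0-D3(BJ)/def2-TZVP//B3LYP-D3(BJ)/def2-SVP gives a barrier, counted from the reactant at its lowest located minimum, that is 2.6 kcal/mol lower, in electronic energy in the gas phase.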